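What can be read off the drawing before any number is asked for? The reactant `C#[C:9][C:8](=O)[N:5]=[C:6]=N` carries an ethynyl group on the carbonyl carbon C8, through the alkyne carbon C9. C8 is also bonded to an oxygen atom and to N5. N5 is bonded to C6, the middle carbon of a cumulated unit that closes with a nitrogen bearing one hydrogen. C9, C8, N5 and C6 are thus four atoms in a row, and a contact between C9 and C6 makes a ring of four atoms out of them.

Which bonds have to change? In both channels the same ones. C6-C9 forms and C8-C9 breaks, so the ethynyl group stands on C6 in the product, where C8 has become the carbon of an isocyanate group. Channel 1 is `C#[C:9][C:8](=O)[N:5]=[C:6]=N>>[H]/N=[C:6](/[C:9]#C)[N:5]=[C:8]=O` and channel 2 is `C#[C:9][C:8](=O)[N:5]=[C:6]=N>>[H]/N=[C:6](\[C:9]#C)[N:5]=[C:8]=O`. The fork lies in the imine drawn at C6 in the product: `[H]/N=C(/C#C)N=C=O` and `[H]/N=C(\C#C)N=C=O` differ only in the configuration of that double bond, that is, in the side on which the hydrogen of the terminal nitrogen stands.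

What would one say without a calculation? The forecaster reasoned that the electronic part of the shift would be the same for both channels. It pictured channel 1 with the hydrogen on the N5 side, where it should find a mildly attractive setting near lone pairs. It pictured channel 2 with the imine lone pair turned toward N5, so that two nitrogen lone pairs would be pushed close within the small ring. The forecaster expected that this repulsion would cost energy and that nothing in the products would make up for it. The forecaster expected that channel 1 would have the lower barrier.

What must be fixed before a bond can be said to have changed by some share? A definition: the bond orders are of Wiberg's kind, in the IAO basis, at B3LYP-D3(BJ)/def2-SVP on the data set's geometries. With that in hand, the saddle points can be placed between their two sides: the transition state is central in both channels. What do the two share beyond that? The two channels are about the same in the mean share of their change in bond order that the two forming and breaking bonds have made and the share of its change in bond order that C6-C9 has made, all at the transition state. The breaking bond is the one that remains to be asked about: the share of its change in bond order that C8-C9 has made at the transition state of channel 1, 40%, is smaller than that at the transition state of channel 2, 47%. For channel 2 the two bonds at C9 can be set against each other: at the transition state of channel 2, C8-C9 and C6-C9 are about equally far along. How evenly the changes are spread over the ring is a separate question, and the calculation gives this answer to it: the synchronicity at the transition state of channel 1, 0.90, is smaller than that at the transition state of channel 2, 0.99.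

Now the energies, and here a sceptic wants the convention stated: energies are given in electronic energy at B3LYP-D3/TZVP in the gas phase, unless something else is named, and a barrier is counted from the reactant as the data set optimised it on its own. The energies are the RGD1 data set's own, at B3LYP-D3/TZVP; the set assigned each saddle point to its reaction with a trained classifier and reports no path followed from any of them at a DFT level; bond orders and charges are ours, at B3LYP-D3(BJ)/def2-SVP on the data set's geometries. Do the two products differ in energy? According to the calculation, the reaction energy in electronic energy at B3LYP-D3/TZVP in the gas phase (between the molecules of the two sides, each as the data set optimised it on its own) on channel 1, -9.3 kcal/mol, and that on channel 2, -9.3 kcal/mol, are about the same.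

How high does each saddle point stand? On the two barriers: the blind forecast that channel 1 would have the lower barrier does not hold: the barrier in electronic energy at B3LYP-D3/TZVP in the gas phase (above the reactant as the data set optimised it on its own) on channel 2, 49.0 kcal/mol, is lower than that on channel 1, 53.1 kcal/mol. As the calculation has it, the barrier in electronic energy at B3LYP-D3/TZVP in the gas phase (above the reactant as the data set optimised it on its own) of channel 2 lies 4.1 kcal/mol below that of channel 1. Within what the calculation covers, channel 2 is favoured over channel 1, of the channels that the data set holds from this reactant. On the size of the gap: the blind forecast of 2.5 kcal/mol for the gap by which channel 1 would lie below the other, both barriers taken in electronic energy at B3LYP-D3/TZVP in the gas phase (above the reactant as the data set optimised it on its own), came out 6.6 kcal/mol too large.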